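`O[CH:4](O)[OH:6].C[C:3](O)=[O:1]`

Let us put the bonds on the board: C4-H4 and O6-H6 break, while H4-C3 and H6-O1 form. We have `O[CH:4](O)[OH:6]` on the left, where C4 carries three oxygens and H4, and `C[C:3](=[O:1])O` on the right, where C3 carries the methyl group, a hydroxyl group and O1. H4 and H6 both move across from one molecule to the other. C4-O6 rises to a double bond. C3-O1 drops to a single bond. We end up with `O=C(O)O` and `CC(O)O`.

At the saddle point the reacting atoms form a ring of six atoms; going round, we read C4, H4, C3, O1, H6 and O6. This saddle point and the minima on both sides are optimised at B3LYP-D3(BJ)/def2-SVP. The two other levels on our board are B3LYP/def2-SVP and M06-2X/def2-TZVP, each a single point on those geometries. So we have some questions to write down. How high is the barrier at each of these levels? How far apart do the two sides of the reaction lie? And what separates each number from the one at the level of the geometry?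

A word on how we count: barriers are counted from the separated molecules; unless something else is named they are given in electronic energy, in the gas phase, at B3LYP-D3(BJ)/def2-SVP. The calculation gives us a barrier in electronic energy above the separated molecules at B3LYP-D3(BJ)/def2-SVP in the gas phase that comes to 25.8 kcal/mol. Next to it we write a barrier in electronic energy above the separated molecules at B3LYP/def2-SVP//B3LYP-D3(BJ)/def2-SVP in the gas phase that comes to 30.0 kcal/mol. Beneath them goes a barrier in electronic energy above the separated molecules at M06-2X/def2-TZVP//B3LYP-D3(BJ)/def2-SVP in the gas phase that comes to 35.3 kcal/mol.

Now the two sides of the reaction. For these we have a reaction energy of -5.7 kcal/mol in electronic energy between the separate, relaxed molecules of the two sides at B3LYP-D3(BJ)/def2-SVP in the gas phase. Beside it stands a reaction energy of -5.5 kcal/mol in electronic energy between the separate, relaxed molecules of the two sides at B3LYP/def2-SVP//B3LYP-D3(BJ)/def2-SVP in the gas phase. The third entry is a reaction energy of -4.8 kcal/mol in electronic energy between the separate, relaxed molecules of the two sides at M06-2X/def2-TZVP//B3LYP-D3(BJ)/def2-SVP in the gas phase.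

Back to the saddle point, and to the differences, taken in the same order. What does the dispersion term do? At B3LYP-D3(BJ)/def2-SVP, in electronic energy, the D3(BJ) dispersion term lowers the barrier, counted from the separated molecules, by 4.2 kcal/mol. And what about the last level on the board? In electronic energy in the gas phase, the change from B3LYP-D3(BJ)/def2-SVP to M06-2X/def2-TZVP//B3LYP-D3(BJ)/def2-SVP raises the barrier, counted from the separated molecules, by 9.5 kcal/mol.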